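`COC(=O)[N:7]=[N+:4]=[N-:9].COB(OC)[CH:1]=[CH2:3]>>COB(OC)[C@@H:1]1[N:9]=[N:4][N:7](C(=O)OC)[CH2:3]1`

`COC(=O)[N:7]=[N+:4]=[N-:9].C[CH:1]=[CH2:3]>>COC(=O)[N:7]1[N:4]=[N:9][C@H:1](C)[CH2:3]1`

Each of the two reactions drawn here, read from left to right, is a 1,3-dipolar cycloaddition of an azide to an alkene.

Both reactions start from the same azide, a chain of three nitrogens, N7, N4 and N9, with a methoxycarbonyl group on N7 and nothing further on N9. Both alkenes are terminal, with a methylene end at C3 and one group on C1. Two bonds form in each reaction, and they are the same two: N7-C3 and N9-C1. The ends of the nitrogen chain thereby close onto the two alkene carbons. C3-C1 drops to a single bond, and N7-N4 drops to a single bond. No atom leaves either molecule.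

The one group that is changed stands on C1. In the dimethoxyboryl member, C1 carries a boron atom bearing two methoxy groups; in the methyl member, C1 carries a methyl group. This group therefore sits directly on a reacting atom, the carbon that takes the new bond to N9.

Each product is a five-membered ring of three nitrogens and two carbons, running N7, N4, N9, C1, C3 and back to N7. The ring has a double bond between N4 and N9, the methoxycarbonyl group on N7, and the changed group on C1.

The zero of both barriers is the separated molecules; both kinds of energy are asked on one set of geometries, optimised at B3LYP-D3(BJ)/def2-SVP, with the harmonic frequencies from there; two barriers that lie 1.0 kcal/mol or less apart count as too close to call; the numbers compared are barriers at B3LYP-D3(BJ)/def2-SVP in the gas phase; 298.15 K and 1 atm, ideal gas, are the conditions of the free energies; at the saddle point the two molecules move as one: of two molecules' translation and rotation only one molecule's is left, and the free energy counts that loss where the electronic energy does not.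

In electronic energy the calculation gives 8.9 kcal/mol for the dimethoxyboryl member and 13.9 kcal/mol for the methyl member; between the two lies a gap of 5.0 kcal/mol, the dimethoxyboryl member being the lower.

The dimethoxyboryl member comes to a barrier of 22.2 kcal/mol in free energy, the methyl member to one of 26.7 kcal/mol: the dimethoxyboryl member has the lower one, by 4.5 kcal/mol.

The change from electronic energy to free energy moves the dimethoxyboryl member's barrier by +13.3 kcal/mol and the methyl member's by +12.8 kcal/mol; taken as the methyl member's barrier less the dimethoxyboryl member's, the gap is +5.0 kcal/mol in electronic energy and +4.5 kcal/mol in free energy, a move of 0.5 kcal/mol.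

Taking the counted pairs of the class together, 490 pairs of 505 reactions, a barrier's move has a median size of 13.8 kcal/mol, a gap's move one of 0.5 kcal/mol, and eight of ten gaps move by no more than 1.0 kcal/mol; the order that is called in electronic energy, in 278 pairs, stands in free energy in 222, is turned round in none and is too close to call in 56; the count holds this pair too.

With a further pair of the class in view, the gap in electronic energy carries over to free energy as it is, within 1.0 kcal/mol in eight cases of ten; a single barrier is another matter: its median move, 13.8 kcal/mol, is at least twice the gap's, 0.5 kcal/mol; these numbers are on the change of the kind of energy alone, not on how true the harmonic treatment is.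

Worked on this pair: a move of 0.5 kcal/mol, within the 1.0 kcal/mol that eight of ten keep; and the order stands: the lower barrier is the dimethoxyboryl member's in electronic energy and in free energy.

How often such an estimate holds was counted on some computed cases of the class; for further cases it may hold less often.

With the geometries unchanged, a better level, ωB97M-V/def2-TZVP, gives electronic barriers of 16.2 kcal/mol for the dimethoxyboryl member and 21.1 kcal/mol for the methyl member.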